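Notes for later. In `COC(=O)[c:4]1c(=O)o[cH:9][cH:5][cH:1]1` the ester group sits on C4, and the ring carbonyl carbon is the neighbour of C4 on one side, with C1 on the other. C9 is a ring methine bonded to the ring oxygen, and C5 links it to C1. In `C[C:3](C=O)=[CH2:2]` C3 carries a methyl group and the aldehyde group, while C2 is a bare methylene end. The step as drawn: `COC(=O)[c:4]1c(=O)o[cH:9][cH:5][cH:1]1.C[C:3](C=O)=[CH2:2]>>COC(=O)[C@:4]12C(=O)O[C@H:9]([CH:5]=[CH:1]1)[CH2:2][C@:3]2(C)C=O`. As drawn, from left to right, this step is a Diels-Alder reaction of a 2-pyrone with an alkene. Two bonds form, C4-C3 and C9-C2. C1-C5 rises to a double bond, and C4-C1, C5-C9 and C3-C2 drop to single bonds.

What would one predict from the drawings alone? The forecaster judged both partners to be electron-poor, and it expected a barrier raised by that. The forecaster reasoned that C4-C3 would join two fully substituted carbons and be the harder bond to make. The forecaster expected C9-C2 to be ahead at the transition state, with C4-C3 closing on the downhill side. It expected a path in one stage, with no intermediate between the two bond formations. The transition state was expected to be central, neither reactant-like nor product-like.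

Now the path. Barriers are counted from the complex of the two partners; unless something else is named they are given in electronic energy, in the gas phase, at B3LYP-D3(BJ)/def2-SVP. By bond order is meant the Wiberg bond order in the IAO basis, by charge the IAO charge.

Where does the transition state lie? The transition state lies at 33% of the stretch of the path in which the bonds change. C9-C2 and C4-C3 are the bonds to read at that point: at 33% of the stretch of the path in which the bonds change the electronic energy at B3LYP-D3(BJ)/def2-SVP in the gas phase is 18.5 kcal/mol above the complex of the two partners, with C4-C3 at 2.70 Å (bond order 0.17), C9-C2 at 1.94 Å (0.52). For the saddle point itself, the climb comes out as an 18.5 kcal/mol barrier in electronic energy above the complex of the two partners at B3LYP-D3(BJ)/def2-SVP in the gas phase. Beside it stands a 22.4 kcal/mol barrier in electronic energy above the complex of the two partners at ωB97M-V/def2-TZVP//B3LYP-D3(BJ)/def2-SVP in the gas phase. On the height of the climb, the blind forecast of 24.0 kcal/mol for the barrier in electronic energy above the complex of the two partners at B3LYP-D3(BJ)/def2-SVP in the gas phase was 5.5 kcal/mol too high. As for the place of the saddle point, the blind forecast that the transition state would be central does not hold: judged by how far the bond changes have come, the transition state is early.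

Do C4-C3 and C9-C2 change together or one after the other? The forecast that C9-C2 would change before C4-C3 along the path holds: along the path C4-C3 lags behind C9-C2. Each bond has its own midpoint on the path: C9-C2 reaches half of its change at 32% of the stretch of the path in which the bonds change, and C4-C3 reaches half of its change at 64% of that stretch. The blind forecast that the path would run in one stage holds: along the path the bonds change in one stage.

Next stop, C4-C3 and C9-C2 once more: at 97% of the stretch of the path in which the bonds change the electronic energy at B3LYP-D3(BJ)/def2-SVP in the gas phase is 3.6 kcal/mol below the complex of the two partners, with C4-C3 at 1.74 Å (bond order 0.80), C9-C2 at 1.54 Å (0.97). At 97% of that stretch the path is not yet at its end: the energy there lies 8.6 kcal/mol above the minimum at the product end of the path. The step has a reaction energy in electronic energy between the minima at the two ends of the path at B3LYP-D3(BJ)/def2-SVP in the gas phase that comes to -12.2 kcal/mol. With the geometries unchanged, a better level, ωB97M-V/def2-TZVP, gives this step a reaction energy of -20.8 kcal/mol.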